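`C=C/[CH:3]=[CH:2]\[CH:6]=[CH:9]/[CH2:4]C1CCC1>>C=C[CH2:3]/[CH:2]=[CH:6]\[CH:9]=[CH:4]\C1CCC1`

`C=C/[CH:3]=[CH:2]\[CH:6]=[CH:9]/[CH2:4]C(=O)N(C)C>>C=C[CH2:3]/[CH:2]=[CH:6]\[CH:9]=[CH:4]\C(=O)N(C)C`

Each of the two reactions drawn here, read from left to right, is a [1,5]-sigmatropic hydrogen shift.

The single change between the two structures is the group on C4: the cyclobutyl member carries a cyclobutyl group there, and the dimethylcarbamoyl member carries a dimethylcarbamoyl group, bonded through its carbonyl carbon and with two methyl groups on its nitrogen. In the cyclobutyl group, four carbons form a saturated ring. Each reactant is an open chain of seven carbons. It has a vinyl group on C3 and the double bonds C3-C2 and C6-C9, and the saturated carbon C4 holds H4 and the varied group. In both reactions the bond H4-C4 breaks and the bond H4-C3 forms, between the two ends of the five-carbon stretch C4, C9, C6, C2, C3. C4-C9 rises to a double bond and C6-C2 rises to a double bond, while C9-C6 drops to a single bond and C2-C3 drops to a single bond. The varied group sits directly on C4, an atom that loses a bond to hydrogen. In each product, C3 is a methylene carbon between the vinyl group and a conjugated diene made of the double bonds C2-C6 and C9-C4, and the varied group stands at the C4 end of that diene.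

At 1.0 kcal/mol or less a gap counts as too close to call; one set of geometries, from B3LYP-D3(BJ)/def2-SVP, serves both levels; the kind of energy and the medium stay the same throughout: electronic energy, in the gas phase; both members' barriers are counted from the reactant at its lowest located minimum.

At B3LYP/def2-SVP, the cyclobutyl member has a barrier of 42.5 kcal/mol and the dimethylcarbamoyl member one of 39.2 kcal/mol: the two lie 3.3 kcal/mol apart, and the dimethylcarbamoyl member has the lower barrier.

At B3LYP-D3(BJ)/def2-SVP the calculation gives 39.7 kcal/mol for the cyclobutyl member and 36.5 kcal/mol for the dimethylcarbamoyl member: the dimethylcarbamoyl member has the lower barrier, by 3.2 kcal/mol.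

With the change of level the cyclobutyl member's barrier moves by -2.8 kcal/mol and the dimethylcarbamoyl member's by -2.7 kcal/mol; the dimethylcarbamoyl member's barrier less the cyclobutyl member's makes a gap of -3.3 kcal/mol before the change and of -3.2 kcal/mol after, a move of 0.1 kcal/mol.

For the 243 pairs counted in this class, which 139 reactions make up, barriers move by 2.5 kcal/mol in the median, gaps by 0.3 kcal/mol, each taken without its sign; in eight of ten pairs the gap moves by 0.8 kcal/mol at most; the order that is called at B3LYP/def2-SVP, in 113 pairs, stands at B3LYP-D3(BJ)/def2-SVP in 99, is turned round in 1 and is too close to call in 13; the class's count takes in this pair too.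

Where a further pair of the class comes in, the estimate of the gap at B3LYP-D3(BJ)/def2-SVP is the gap at B3LYP/def2-SVP, to within 0.8 kcal/mol in eight cases of ten; against a gap's 0.3 kcal/mol, a barrier's own median move is 2.5 kcal/mol: twice as much or more; how true either level is lies outside these numbers.

Here the gap moves by 0.1 kcal/mol, which is within the allowance of 0.8 kcal/mol; and the order stands: the lower barrier is the dimethylcarbamoyl member's at B3LYP/def2-SVP and at B3LYP-D3(BJ)/def2-SVP.

How often such an estimate holds was counted on some computed cases of the class; for further cases it may hold less often.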